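Here an isocyanate group and a hydrazine unit sit side by side on one vinyl carbon: `C=[C:6]([N:3]=[C:7]=O)[NH:8]N>>C=[C:6]=[N:3][C:7](=O)[NH:8]N`. What changes in this step is this: a carbon-nitrogen bond forms, a carbon-nitrogen bond breaks, a carbon-nitrogen single bond becomes a double bond and a carbon-nitrogen double bond becomes a single bond; the class of this step holds steps that start from one molecule, taken from a public data set and computed anew, that share one pattern of such changes with it. The sorting looks at the changing bonds and at which of them share an atom, at nothing beyond in the molecule; the members hold up to 10 non-hydrogen atoms.

Now read the atoms with me. What sits on C6? You find a methylene end joined by a double bond, N3 of the isocyanate group, and N8 of the hydrazine unit, so this carbon has two nitrogen neighbours. What does N8 carry? One hydrogen and an amino group. N3 stands between C6 and C7, with a single bond to C6 and a double bond to C7. And C7, the isocyanate carbon, holds only N3 and a doubly bonded oxygen; N8 has no bond to it in the reactant. Which bonds change? N8-C6 breaks and N8-C7 forms, and the hydrazine unit passes from C6 to C7 across N3. N3-C7 drops to a single bond, and C6-N3 rises to a double bond. At the saddle point, N8, C6, N3 and C7 form a ring of four atoms. What is new in the product? C6 bears two double bonds, one to the methylene carbon and one to N3, and that unit is a ketenimine. C7 now bears the carbonyl oxygen, N3 and N8.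

Geometries from B3LYP-D3(BJ)/def2-SVP; on them electronic energies in the gas phase, barriers from the minimum at the reactant end of the path. The barrier of this step: 45.2 kcal/mol at M06-2X/def2-TZVP; 42.6 kcal/mol at ωB97M-V/def2-TZVP; the move, -2.6 kcal/mol. Over 116 steps of the class, computed alike, that change has a median of -1.6 kcal/mol; its middle eight tenths run from -2.4 kcal/mol to -0.6 kcal/mol: this step lies under the lower end of that span. The barrier at ωB97M-V/def2-TZVP of a next step computed alike is estimated by its barrier at M06-2X/def2-TZVP with the class's median added, give or take 1.0 kcal/mol: in the class itself that held for eight of ten or more of the steps. Left as it stands, this step's 45.2 kcal/mol at M06-2X/def2-TZVP lies 2.6 kcal/mol from its barrier at ωB97M-V/def2-TZVP; the class's median added gives a sum of 43.6 kcal/mol, 1.0 kcal/mol away: within the allowance; the allowance is the longer of the span's two sides from the median, so a step beyond the end nearer the median can still lie within the allowance. This step is one of the 116 steps counted.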